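Let us start with what the forecaster had in front of it: the two structures, the list of bonds that change, the level and the medium. It had no number of any kind from the calculation. We put the same drawing on the board: `COC(=O)[C:6]#[N+:5][S-:7].C=CC(=O)[CH:8]=[CH2:3]>>C=CC(=O)[C@H:8]1[C:6](C(=O)OC)=[N:5][S:7][CH2:3]1`. As drawn, from left to right, this step is a 1,3-dipolar cycloaddition of a nitrile sulfide to an alkene. Partner A is `COC(=O)[C:6]#[N+:5][S-:7]`, which bears N5, C6 and S7, and partner B is `C=CC(=O)[CH:8]=[CH2:3]`, which bears C3 and C8.

We read the drawing slowly, from left to right. In partner A an ester group sits on C6, C6 is triply bonded to N5, and N5 carries S7, with the formal plus on N5 and the formal minus on S7. In partner B a ketone carbonyl joins two vinyl groups. C8 and C3 belong to one of these vinyl groups, and C8 is the carbon attached to the carbonyl. The new bonds are C6-C8 and S7-C3. C8-C3 drops to a single bond, and C6-N5 goes from triple to double as drawn. The product as drawn holds a five-membered ring.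

Now the reasoning that came from those structures alone. The forecaster reasoned that the two ends of the dipole are matched to the two ends of the alkene. It argued that this match should keep the barrier low, even with both partners electron-poor overall. The forecaster expected a reactive dipole and an activated vinyl ketone to add to that ease. The forecaster pictured an early transition state, with both forming bonds still well beyond their product lengths. It reasoned that a sulfur-carbon bond is long by nature and sulfur polarizable, so S7-C3 should sit further from its final length than C6-C8.

We turn to the calculation, and to the height of the climb. Unless something else is named, an energy here is an electronic energy at ωB97M-V/def2-TZVP on geometries from B3LYP-D3(BJ)/def2-SVP in the gas phase, and a barrier is counted from the separated molecules. The barrier in electronic energy above the separated molecules in the gas phase, always with the saddle point and the minima on both sides as optimised at B3LYP-D3(BJ)/def2-SVP, comes to 2.6 kcal/mol at M06-2X/6-311+G(d,p), 5.1 kcal/mol at ωB97X-D/def2-TZVP and 2.7 kcal/mol at ωB97M-V/def2-TZVP. The blind forecast of 11.0 kcal/mol for the barrier in electronic energy above the separated molecules at ωB97M-V/def2-TZVP//B3LYP-D3(BJ)/def2-SVP in the gas phase lies 8.3 kcal/mol over the calculated value.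

What does the climb cost each molecule? The calculation puts the bill at 12.9 kcal/mol of electronic energy to distort partner A into its transition-state shape at B3LYP-D3(BJ)/def2-SVP in the gas phase. Beside it stands 3.8 kcal/mol of electronic energy to distort partner B into its transition-state shape at B3LYP-D3(BJ)/def2-SVP in the gas phase. Against these two we set an electronic interaction energy of -17.8 kcal/mol between the two distorted partners at the transition state at B3LYP-D3(BJ)/def2-SVP in the gas phase. On the orbital side, the gap from the HOMO of partner A to the LUMO of partner B at B3LYP-D3(BJ)/def2-SVP, 4.2 eV, is smaller than the gap from the HOMO of partner B to the LUMO of partner A at B3LYP-D3(BJ)/def2-SVP, 4.6 eV. For the whole step we arrive at a reaction energy in electronic energy between the separate, relaxed molecules of the two sides at ωB97M-V/def2-TZVP//B3LYP-D3(BJ)/def2-SVP in the gas phase that comes to -57.4 kcal/mol. The path has a single stage.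

Let us look at the saddle point itself, starting with the carbon end. The optimised structure has a C6-C8 distance of 2.33 Å at the transition state. The forecast of 2.25 Å for C6-C8 is 0.08 Å shorter than the calculated value and counts as a hit. At the sulfur end we find an S7-C3 distance of 2.63 Å. The forecast of 2.55 Å for S7-C3 is 0.08 Å shorter than the calculated value and counts as a hit. The finished ring has a C6-C8 distance of 1.54 Å at the product end of the path and an S7-C3 distance of 1.85 Å.

How far have the electrons and the bonds come at the saddle point? Charges are IAO charges and bond orders are Wiberg bond orders in the IAO basis, at B3LYP-D3(BJ)/def2-SVP. Between the partners, partner A has given up 0.07 e of charge at the transition state, and partner B has taken up 0.07 e of charge at the transition state. The new bonds show a C6-C8 bond order of 0.23 at the transition state and an S7-C3 bond order of 0.30. On the old bonds we read a C6-N5 bond order of 2.15 and a C8-C3 bond order of 1.60. C6-C8 has covered 24% of the way to its product bond order, and S7-C3 has covered 29% of the way to its product bond order. On average the two forming bonds stand at 26% of their change in bond order. The blind forecast that the transition state would be early holds: the saddle point is early.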